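`Clc1ccc([C@H:10]2[CH:3]=[CH:1][CH2:11][CH:2]=[CH:8]2)cc1`

Notes for later, reading the drawing. C10, a ring carbon, carries H10 and a para-chlorophenyl group; C11, across the same six-membered ring, is a methylene carbon carrying H11 and a second hydrogen. The step as drawn: `Clc1ccc([C@H:10]2[CH:3]=[CH:1][CH2:11][CH:2]=[CH:8]2)cc1>>Clc1ccc(-[c:10]2[cH:3][cH:1][cH:11][cH:2][cH:8]2)cc1.[H][H]`. As drawn, from left to right, this step is a loss of dihydrogen from a cyclohexa-1,4-diene to an arene.

The left side is one molecule: the six-membered ring with its two double bonds, C3-C1 and C2-C8, and the chlorophenyl group on C10. The right side is two molecules. One is para-chlorobiphenyl, two arene rings joined by a single bond at C10, with chlorine on the ring that was already an arene on the left. The other is dihydrogen, made of H10 and H11. The H10-H11 bond is the one new bond between atoms that were not bonded on the left. Two bonds break, C10-H10 and C11-H11, each joining a hydrogen to a ring carbon. C10 ends with no hydrogen at all, and C11 ends with one. The carbon-carbon bonds of the new arene ring change as well. C10-C3, C10-C8, C1-C11 and C11-C2, drawn single on the left, gain double-bond character. C3-C1 and C2-C8, drawn double on the left, become arene bonds.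

A single level serves throughout, B3LYP-D3(BJ)/def2-SVP in the gas phase, for geometries and harmonic frequencies too; the two reaction energies told here are taken between the separate, relaxed molecules of the two sides, as the product side's energy less the reactant side's; the class is one in which one molecule becomes two; each species counts as an ideal gas at 1 atm, 298.15 K. This step has an electronic reaction energy of -5.3 kcal/mol; in free energy it stands at -18.2 kcal/mol: a correction of -12.9 kcal/mol. By itself the entropy term is -7.2 kcal/mol: each of the two products has translation and rotation of its own, where the one reactant had a single share; zero-point energy and thermal enthalpy make up the other -5.7 kcal/mol of the correction. Taking every class together, over 8,144 computed steps in which one molecule becomes two, none larger than 24 non-hydrogen atoms, the corrections have their median at -15.1 kcal/mol; -17.1 kcal/mol to -13.3 kcal/mol holds four in five; so a step of no known class is estimated by its electronic reaction energy less 15.1 kcal/mol, with 2.0 kcal/mol as the margin. The margin is too narrow for some kinds of splitting, though, which take off about 18 kcal/mol. Counting this class alone, 117 steps give a median correction of -13.8 kcal/mol, four in five between -15.3 kcal/mol and -13.3 kcal/mol; this step's own correction lies over that range. The finer rule puts the reaction energy in free energy of a further step of the class at its electronic reaction energy less 13.8 kcal/mol, margin 1.5 kcal/mol (how far that range reaches from its median); such a margin covers the correction alone and says nothing of how accurate either reaction energy is. Worked on this step, the rule by the count of molecules gives -20.4 kcal/mol; computed: -18.2 kcal/mol; 2.2 kcal/mol apart, outside the count's margin of 2.0 kcal/mol. The class's rule yields -5.3 kcal/mol less 13.8 kcal/mol, that is -19.1 kcal/mol, and leaves 0.9 kcal/mol to the computed -18.2 kcal/mol: inside the class's margin of 1.5 kcal/mol; on this step the class's rule is the closer of the two; since the class's margin is the longer side of the class's range, a step beyond the end nearer the median can still lie inside that margin.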